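Which bonds change when this four-membered ring opens, and how high is its barrier?

Start with the groups at the reacting atoms in `C[Si](C)(C)[C:8]1=[CH:7][O:5][C@H:6]1C>>C[Si](C)(C)/[C:8](=[CH:6]/C)[CH:7]=[O:5]`: the trimethylsilyl group stands on C8, a methyl group and one hydrogen stand on C6, one hydrogen stands on C7, and O5 is the ring oxygen. As drawn, from left to right, this step is a four-electron ring opening of a 2H-oxete.

Take the reactant slowly, walking around its ring. The ring has four members: C8, C7, O5 and C6, and a single bond from C6 to C8 closes it. The ring holds one double bond, C7-C8, so both of its carbons are alkene carbons, and the silicon of the trimethylsilyl group is attached to one of them, C8. The ring oxygen O5 links the alkene carbon C7 to the saturated carbon C6. C6 carries four different substituents, O5, C8, the methyl group and a hydrogen, which makes it the one stereocentre of the reactant. The methyl group and the trimethylsilyl group therefore stand on neighbouring ring atoms, C6 and C8.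

Now compare the two drawings bond by bond. O5-C6 breaks, and the ring is lost with it. O5-C7 rises to a double bond. C8-C6 rises to a double bond. C7-C8 drops to a single bond. Each of these four bonds joins atoms that are already neighbours in the reactant.

What is new in the product is an open chain carrying a formyl group, in which C7 bears O5 and its hydrogen, and an alkene, in which C8 bears the trimethylsilyl group and C6 bears the methyl group and one hydrogen.

In this class one molecule passes through the saddle point; level, geometries and harmonic frequencies: B3LYP-D3(BJ)/def2-SVP; an ideal gas, 298.15 K, 1 atm; barriers count from the reactant at its lowest located minimum. From electronic to Gibbs free energy a barrier adds three changes: zero-point energy, thermal enthalpy, and entropy times minus the temperature. 27.8 kcal/mol in electronic energy, 26.0 kcal/mol in free energy: a correction of -1.8 kcal/mol. By itself the entropy term is -0.1 kcal/mol: on one molecule's way to the saddle point, translation and nearly all rotation stay as they were. Over 212 counted reactions of the class: a median of -1.9 kcal/mol, -2.6 kcal/mol to -1.0 kcal/mol for four in five; here it lies inside that range. Taking 1.9 kcal/mol off the electronic barrier of each of these reactions gave the one in free energy to within 0.9 kcal/mol in at least four cases in five: the margin to keep. What the median correction gives here, 25.9 kcal/mol, misses the computed 26.0 kcal/mol by 0.1 kcal/mol: inside the margin.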